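`[Rh+2:3]<-1<-2<-3<-4(<-[c]5([c]1([c]2(C)[c-]3([c]45C)C)C)C)(<-[n:4]1ccccc1-c1cccc([cH:6]1)N1CCNC(=O)N1)[O:2]C(C(C)(C)C)=[O:1]`

We begin with the organic partner, a phenyl ring carrying a pyridine and a saturated cyclic urea, held on rhodium Rh3 through pyridine nitrogen N4. Here is the step on our board: `[Rh+2:3]<-1<-2<-3<-4(<-[c]5([c]1([c]2(C)[c-]3([c]45C)C)C)C)(<-[n:4]1ccccc1-c1cccc([cH:6]1)N1CCNC(=O)N1)[O:2]C(C(C)(C)C)=[O:1]>>[Rh+2:3]<-1<-2<-3<-4<-5([c:6]6c(-c7cccc[n:4]57)cccc6N5CCNC(N5)=O)(<-[O:2]=C([OH:1])C(C)(C)C)<-[c-]5(C)[c]1([c]2([c]4(C)[c]53C)C)C`. An arrow in the drawing marks a ligand atom that lends electrons to the metal, and arrows from neighbouring carbons stand together for one side-on hold. We mark C6 on the phenyl ring, between the carbon bearing the pyridine and the carbon bearing the cyclic urea, with H6 attached to it. At the start Rh3 bears pentamethylcyclopentadienyl and pivalate. At the start C6 touches Rh3, though no bond is drawn. In the drawing Rh3-C6 and H6-O1 form while C6-H6 breaks. In the final drawing Rh3, C6 and N4 sit in one metallacycle, and pivalic acid stays on the metal through O2. What happens here is a carbon-hydrogen cleavage at rhodium in which a bound carboxylate takes the hydrogen. The system is a cation with one charge, taken without a counterion. OrbMol v2 (a neural network potential) gave both energies and geometries. The start is the form with one carboxylate arm free, and the cost of getting there from the chelate is left out.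

Given the drawing, the type of step and a note on the start, and no number, the forecaster took the metal for a cationic, electron-rich half-sandwich centre, with the methylated ring donating strongly, N4 holding the substrate and the pivalate on O2 alone, leaving O1 free to reach H6. The forecaster read the contact at C6 as a pre-organised side-on hold with the carbon-hydrogen bond partly activated, and reasoned that little of the cost of opening the chelate remained to be paid, which pointed to a modest barrier from this minimum. C6 struck the forecaster as the crowded position, and the urea substituent, pressed against the methylated ring, seemed to add some strain and push the barrier up slightly, while its nitrogen donor enriched the arene a little and helped electrophilic attack. The forecaster pictured a concerted, ambiphilic transfer with the metal-carbon bond largely formed at the transition state, and therefore placed that bond only a little beyond its final length. The forecaster also had the carbon-hydrogen bond clearly stretched and the proton roughly midway to O1. For the end of the step, the forecaster weighed a strong aryl-metal bond, a new chelate and the acid still held through O2 against the lost carbon-hydrogen bond and growing crowding, and settled on mild exothermicity.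

Now we turn to the calculation and walk along the path atom by atom. How far has the metal reached toward C6? At the top of the barrier Rh3-C6 measures 2.22 Å; it is 2.54 Å in the starting form and 2.06 Å in the final form. The forecast of 2.19 Å for Rh3-C6 in the transition state came out 0.03 Å too short. What happens to the bond that is breaking? In the starting form C6-H6 is 1.10 Å, at the top of the barrier 1.33 Å. On C6-H6 in the transition structure the forecaster offered 1.36 Å, which is 0.03 Å too long. Where does the travelling hydrogen sit? H6-O1 is 1.31 Å at the top of the barrier and 0.98 Å in the final form. The angle C6-H6-O1 measures 170° at the top of the barrier, and at the top of the barrier the angle O2-Rh3-C6 comes to 97°. Does the rest of the metal's shell stir? Rh3-O2 is 2.04 Å in the starting form, 2.08 Å at the top of the barrier and 2.15 Å in the final form. Rh3-N4 passes from 2.11 Å through 2.10 Å at the top of the barrier to 2.09 Å. The angle N4-Rh3-C6 is 76° at the top of the barrier and 78° in the final form.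

We finish with the energies. OrbMol v2 aims to copy ωB97M-V/def2-TZVPD, and a small network taught at this level on like steps corrected the electronic energies. Zero-point energy is left out of the electronic energies, and a hydrogen moves in this step. The scale is gas-phase electronic energy, from the starting minimum. Our board now carries a climb of 7.1 kcal/mol to the saddle point. The barrier belongs to one initial conformer. The guess for the barrier, 10.5 kcal/mol, was 3.4 kcal/mol too high. The step ends 6.5 kcal/mol below its start. The guess for the end minus the start, -4.0 kcal/mol, lay 2.5 kcal/mol too high.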